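In `[CH2:3]=[C:5](COC)[CH2:8][O:6][C:7](=[NH:1])C(F)(F)F` the alkene carbon C5 carries a methoxymethyl group and two other carbons: the methylene end C3, joined to it by the double bond, and the methylene C8, which is bound to O6. O6 is bonded to C7, and C7 bears the trifluoromethyl group and a double bond to N1, which holds one hydrogen. The step as drawn is `COC[C:5](=[CH2:3])[CH2:8][O:6][C:7](C(F)(F)F)=[NH:1]>>COC[C:5]([CH2:3][NH:1][C:7](C(F)(F)F)=[O:6])=[CH2:8]`. As drawn, from left to right, this step is a [3,3]-sigmatropic rearrangement of an allylic imidate to an amide (the Overman type). N1-C3 forms and O6-C8 breaks; C7-O6 rises to a double bond and C8-C5 rises to a double bond, while N1-C7 drops to a single bond and C5-C3 drops to a single bond. The six atoms N1, C7, O6, C8, C5 and C3 make up the ring of the transition state, and its shape is a chair. The product `[CH2:8]=[C:5]([CH2:3][NH:1][C:7](=[O:6])C(F)(F)F)COC` is an amide, with N1 on C3 and O6 as its carbonyl oxygen.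

The forecaster reasoned that the alkene should be equally substituted on both sides and should supply no driving force. The forecaster argued that the driving force should come from exchanging a carbon-nitrogen double bond and a carbon-oxygen single bond for a carbon-oxygen double bond and a carbon-nitrogen single bond. It thought the trifluoromethyl group would amplify this gain by stabilising the amide carbonyl more than the imidate. For the barrier, the forecaster reasoned that the trifluoromethyl group should make the imidate a better leaving group and ease the cleavage of O6-C8. The forecaster judged that an uncatalysed chair transition state should still lie above the reactant. It thought the methoxymethyl group would do little to lower it.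

To attach energies to the step, unless the sentence names something else, read every energy as electronic energy at ωB97M-V/def2-TZVP on geometries from B3LYP-D3(BJ)/def2-SVP in the gas phase and every barrier as measured from the reactant at its lowest located minimum. The calculation places the transition state at a barrier of 37.7 kcal/mol above the reactant at its lowest located minimum, in electronic energy at ωB97M-V/def2-TZVP//B3LYP-D3(BJ)/def2-SVP in the gas phase. On the height of that climb, the blind forecast of 27.0 kcal/mol for the barrier in electronic energy above the reactant at its lowest located minimum at ωB97M-V/def2-TZVP//B3LYP-D3(BJ)/def2-SVP in the gas phase came out 10.7 kcal/mol too low. Vibrations enter next, and zero-point energy brings a barrier of 36.0 kcal/mol above the reactant at its lowest located minimum, in electronic energy with zero-point energy at ωB97M-V/def2-TZVP//B3LYP-D3(BJ)/def2-SVP in the gas phase. The enthalpy of activation is the difference in enthalpy between the transition state and the reactant, with zero-point and thermal vibrational energy counted in. Its value here is a barrier of 35.8 kcal/mol above the reactant at its lowest located minimum, in enthalpy at ωB97M-V/def2-TZVP//B3LYP-D3(BJ)/def2-SVP in the gas phase. Free energy comes next, with a barrier of 36.2 kcal/mol above the reactant at its lowest located minimum, in free energy (harmonic, 1 atm) at ωB97M-V/def2-TZVP//B3LYP-D3(BJ)/def2-SVP in the gas phase. A change of standard state yields a barrier of 36.2 kcal/mol above the reactant at its lowest located minimum, in free energy (harmonic, 1 M) at ωB97M-V/def2-TZVP//B3LYP-D3(BJ)/def2-SVP in the gas phase. A different treatment of the low modes yields a barrier of 36.2 kcal/mol above the reactant at its lowest located minimum, in free energy (low modes after Grimme, 1 atm) at ωB97M-V/def2-TZVP//B3LYP-D3(BJ)/def2-SVP in the gas phase. With that treatment and the second standard state, the figure is a barrier of 36.2 kcal/mol above the reactant at its lowest located minimum, in free energy (low modes after Grimme, 1 M) at ωB97M-V/def2-TZVP//B3LYP-D3(BJ)/def2-SVP in the gas phase.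

The path ends on a reaction energy that comes to -18.5 kcal/mol between the minima at the two ends of the path, in electronic energy at ωB97M-V/def2-TZVP//B3LYP-D3(BJ)/def2-SVP in the gas phase. The same path shows a reaction energy that comes to -20.5 kcal/mol between the minima at the two ends of the path, in electronic energy at B3LYP-D3(BJ)/def2-SVP in the gas phase. The step has a reaction energy that comes to -18.1 kcal/mol between the reactant and the product, each at its lowest located minimum, in electronic energy at ωB97M-V/def2-TZVP//B3LYP-D3(BJ)/def2-SVP in the gas phase. The blind forecast of -15.0 kcal/mol for the reaction energy in electronic energy between the reactant and the product, each at its lowest located minimum at ωB97M-V/def2-TZVP//B3LYP-D3(BJ)/def2-SVP in the gas phase came out 3.1 kcal/mol too high.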